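`c1ccc(C[C:1](=[CH2:2])/[CH:3]=[CH:6]\[CH:5]=[CH:9]/[CH3:10])cc1`

Take two bonds, H10-C2 and H10-C10, in this reaction: `c1ccc(C[C:1](=[CH2:2])/[CH:3]=[CH:6]\[CH:5]=[CH:9]/[CH3:10])cc1>>c1ccc(C/[C:1]([CH3:2])=[CH:3]/[CH:6]=[CH:5]\[CH:9]=[CH2:10])cc1`. H10-C2 has to be made and H10-C10 has to be broken. The step drawn here, read from left to right, is a [1,7]-sigmatropic hydrogen shift.

What is the reactant? Read the carbon chain from its methylene end and you pass C2, C1, C3, C6, C5, C9 and C10: seven carbons in a row. Three double bonds lie along that chain, C1-C2, C3-C6 and C5-C9. Single bonds link them, C1-C3 and C5-C6, and a further single bond, C9-C10, runs to the other end. C2 is a methylene end with two hydrogens. C10 is a methyl group, and H10 is one of its three hydrogens.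

Where is the substituent? C1 carries a benzyl group through an unlabelled methylene carbon, and no bond of its benzene ring changes. C3, C6, C5 and C9 each carry one hydrogen. You will see both inner double bonds drawn cis: C1 and C5 stand on the same side of C3-C6, and C6 and C10 stand on the same side of C5-C9.

What happens to the chain? H10 leaves C10 and ends on C2, and each of the six carbon-carbon bonds of the chain changes its order. C1-C2, C3-C6 and C5-C9 each drop to a single bond. C1-C3, C5-C6 and C9-C10 each rise to a double bond.

What is new in the product? C2 is now a methyl group on C1, which keeps its benzyl group, C10 is now a methylene end, and the new double bond C5-C6 is drawn cis.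

On geometries from B3LYP-D3(BJ)/def2-SVP throughout: electronic energies in the gas phase, with barriers from the reactant at its lowest located minimum. Between B3LYP-D3(BJ)/def2-SVP and B3LYP-D3(BJ)/def2-TZVP this step's barrier moves by +2.2 kcal/mol: from 19.2 kcal/mol to 21.4 kcal/mol. Of its class 151 steps are computed alike: for them that move has a median of +2.1 kcal/mol, and eight of ten lie between +1.8 kcal/mol and +2.7 kcal/mol: this step lies inside that span. The barrier at B3LYP-D3(BJ)/def2-SVP with the class's median added came within 0.6 kcal/mol of the barrier at B3LYP-D3(BJ)/def2-TZVP in eight of ten or more of these steps: allow for as much on a next step of the class. For this step the sum is 21.3 kcal/mol and the barrier at B3LYP-D3(BJ)/def2-TZVP 21.4 kcal/mol: 0.1 kcal/mol apart, within the allowance.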